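`C/[N:3]=[CH:7]/[O:1][C:2](=O)c1cccc([N+](=O)[O-])c1`

Keep your eye on N3-C2 and O1-C2 as you read this step: `C/[N:3]=[CH:7]/[O:1][C:2](=O)c1cccc([N+](=O)[O-])c1>>C[N:3]([CH:7]=[O:1])[C:2](=O)c1cccc([N+](=O)[O-])c1`. As drawn, from left to right, this step is a Mumm rearrangement.

What do you have on the left? One molecule, with a double bond between N3 and C7. N3 carries a methyl group and C7 carries one hydrogen. C7 is single-bonded to O1, and O1 in turn is bonded to C2, an acyl carbon with its own carbonyl oxygen. That acyl carbon hangs on a benzene ring with a nitro group in the meta position.

What do you have on the right? Again one molecule, an imide, in which N3 stands between two carbonyl carbons, C7 and C2. Is any atom added or lost? The two sides hold the same atoms, and they are isomers.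

Which bond is new? N3-C2 forms, a carbon-nitrogen bond with no counterpart on the left. Which bond is gone? O1-C2 breaks, and the right side has no link between O1 and C2.

What happens between C7 and its two neighbours from the chain? C7-N3 drops to a single bond. C7-O1 rises to a double bond, and this is the second carbonyl group of the imide, a formyl group on N3 with the hydrogen on C7.

How do the reacting atoms look in the end? N3 is bound to two carbons on the left and to three on the right. O1 is bound to two carbons on the left and to C7 alone on the right.

Geometries, harmonic frequencies and energies are all computed at B3LYP-D3(BJ)/def2-SVP in the gas phase; for both reaction energies the reactant side's energy is taken off the product side's: a difference between the reactant and the product, each at its lowest located minimum; the class is one in which one molecule becomes another. The correction of this step is +1.0 kcal/mol: its reaction energy is -18.1 kcal/mol in electronic energy and -17.1 kcal/mol with zero-point energy. With the count of molecules unchanged no vibration is won from free motion or lost to it; each vibration holds zero-point energy even at absolute zero, and the correction comes from how stiff the vibrations are on either side. Leaving the class aside and counting all 14,077 computed steps in which one molecule becomes another, none larger than 26 non-hydrogen atoms, 0.0 kcal/mol is the median correction, and from -0.9 kcal/mol to +1.8 kcal/mol lie four in five; so a step of no known class is estimated by its electronic reaction energy unchanged, with 1.8 kcal/mol as the margin. The 147 steps counted for this class have their median correction at +0.9 kcal/mol, and four in five of the corrections lie between +0.4 kcal/mol and +1.1 kcal/mol; this step's own correction lies inside that range. Knowing the class sharpens the estimate: add 0.9 kcal/mol to the electronic reaction energy of a further step to reach the one with zero-point energy, margin 0.5 kcal/mol, that range's farthest reach from its median; such a margin covers the correction alone and says nothing of how accurate either reaction energy is. On this step the coarser rule adds nothing: -18.1 kcal/mol against -17.1 kcal/mol computed, 1.0 kcal/mol apart, inside the coarser rule's margin of 1.8 kcal/mol. With the class's median instead, -18.1 kcal/mol plus 0.9 kcal/mol makes -17.2 kcal/mol, 0.1 kcal/mol away from the computed -17.1 kcal/mol, inside the class's margin of 0.5 kcal/mol; on this step the class's rule is the closer of the two.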